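`CCC=[C:6]=[O:9].CC(C)(C)[CH:5]=[C:7]=O`

Two bonds have to be made: C5-C6 forms between the substituted end of the tert-butyl ketene and the central carbon of the ethyl ketene, and C7-O9 forms between the central carbon of the tert-butyl ketene and the oxygen of the ethyl ketene. Nothing has to be broken outright: C5-C7 drops to a single bond, and C6-O9 drops to a single bond. Ethylketene, `CCC=[C:6]=[O:9]`, has C6 as its central ketene carbon, doubly bonded to O9 on one side and on the other to a carbon that holds one hydrogen and the ethyl group. tert-Butylketene, `CC(C)(C)[CH:5]=[C:7]=O`, has C7 as its central carbon, doubly bonded to C5 and to an oxygen that carries no label. Its C5 holds one hydrogen and the tert-butyl group. The tert-butyl group therefore stands directly on a reacting atom, whereas the ethyl group stands one carbon away from C6. Written as one equation, the change is `CCC=[C:6]=[O:9].CC(C)(C)[CH:5]=[C:7]=O>>CC/C=[C:6]1\[O:9][C:7](=O)[C@H:5]1C(C)(C)C`. The product is `CC/C=C1\OC(=O)[C@H]1C(C)(C)C`, and it contains a four-membered ring of three carbons and one oxygen. In its labelled form, `CC/C=[C:6]1\[O:9][C:7](=O)[C@H:5]1C(C)(C)C`, the ring runs from C5 to C6, on to O9, on to C7 and back to C5. C7 keeps its unlabelled oxygen as a carbonyl group, and with O9 this makes the ring a cyclic ester. O9 is now the ring oxygen between C6 and C7. C6 keeps its double bond to the carbon that holds the ethyl group, so this alkene carbon and the ethyl group lie outside the ring. C5 keeps its hydrogen and the tert-butyl group and is a stereocentre of the ring, drawn with a defined configuration.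

35 reactions that we have computed ourselves make up a card of this reaction's class: each, as drawn, a [2+2] cycloaddition of two ketenes to a 4-alkylidene beta-lactone (the diketene type), each with a path that joins its two ends; all of them pair two monosubstituted ketenes, have an acceptor group, an alkyl group or a group bound through O, N, S or Se as their varied group, and have 11 to 14 non-hydrogen atoms in all. Energies are electronic energies at ωB97M-V/def2-TZVP//B3LYP-D3(BJ)/def2-SVP in the gas phase; a barrier counts from the separated molecules. From 11.2 kcal/mol to 25.5 kcal/mol run the middle eight tenths of the card's barriers; the median of all is 18.5 kcal/mol. Tried on its own members, each left out in turn, the median of the others misses the calculated barrier by 4.8 kcal/mol on the mean; 26% of these estimates lie within two kcal/mol. The card's estimate for this reaction, made without it, comes to 18.4 kcal/mol. Calculated, the barrier is 19.2 kcal/mol. Among the card's barriers this one lies inside the span that holds eight of ten. The estimate came out 0.8 kcal/mol too low, a miss smaller than the card's mean error of 4.8 kcal/mol. At the saddle point, for C5-C6 the card's middle eight tenths run from 1.63 Å to 1.89 Å, the card's estimate is 1.71 Å, the calculated length 1.76 Å; for C7-O9 the card's middle eight tenths run from 2.35 Å to 2.48 Å, the card's estimate is 2.41 Å, the calculated length 2.40 Å. Judged by how far the bond changes have come, the transition state is early.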